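`O=[C:6]=[CH:5]F.CCO[CH:2]=[CH2:1]`

The bonds to be made and changed link C5, C6, C1 and C2 in `O=[C:6]=[CH:5]F.CCO[CH:2]=[CH2:1]>>CCO[C@@H:2]1[C:6](=O)[C@@H:5](F)[CH2:1]1`. As drawn, from left to right, this step is a [2+2] cycloaddition of a ketene with an alkene to a cyclobutanone. Two bonds form: C5-C1 and C6-C2. The two other changes concern drawn double bonds. C5-C6, one of the two adjacent double bonds of the ketene, drops to a single bond. C2-C1, the double bond of the alkene, drops to a single bond. The ketene is fluoroketene. Its central carbon, C6, carries the oxygen by one double bond and C5 by the other, and it bears no hydrogen. C5 bears fluorine and one hydrogen. The alkene is ethyl vinyl ether. C2 bears the oxygen of the ethoxy group and one hydrogen, while C1 is a methylene end with two hydrogens and no other substituent. The new bonds therefore pair the central carbon of the ketene, C6, with the oxygen-bearing carbon of the alkene, C2, and the fluorine-bearing carbon, C5, with the methylene end, C1. The carbon-oxygen double bond at C6 stands on both sides of the equation, and every atom of the two reactants appears in the one product. What is new in that product is a four-membered ring of C1, C2, C6 and C5, in which the carbonyl carbon C6 is bonded to both C2 and C5, and C1 bridges C2 and C5 on the opposite side of the ring. C2 and C5 are drawn as stereocentres with defined configuration. On geometries from B3LYP-D3(BJ)/def2-SVP throughout: electronic energies in the gas phase, with barriers from the separated molecules. +2.9 kcal/mol: by so much this step's barrier moves from B3LYP-D3(BJ)/def2-SVP, 10.8 kcal/mol, to B3LYP-D3(BJ)/def2-TZVP, 13.7 kcal/mol. Among the 86 steps of its class computed alike the median move is +2.9 kcal/mol; between +2.0 kcal/mol and +4.0 kcal/mol lie eight of ten: this step lies inside that span. A next step of this class computed alike: its barrier at B3LYP-D3(BJ)/def2-SVP plus the class's median, give or take 1.1 kcal/mol, is what to expect at B3LYP-D3(BJ)/def2-TZVP: it held in eight of ten or more of these steps. For this step too the sum came within the allowance: 13.7 kcal/mol, 0.0 kcal/mol from its barrier at B3LYP-D3(BJ)/def2-TZVP.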